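Look first at what hangs on the reacting atoms, as any bench chemist would. In the nitrile oxide `COc1cccc([C:6]#[N+:3][O-:9])c1`, C6 carries the methoxyphenyl ring and is drawn with a triple bond to N3. N3 bears a formal plus charge, and O9, at the other end of the chain, bears a formal minus charge. In the alkyne `CO[C:5]#[CH:4]`, C5 carries a methoxy group through its oxygen, while C4, at the other end of the triple bond, carries a hydrogen.

The two ends of the chain C6-N3-O9 have to join the two alkyne carbons, and a ring of five atoms closes. Two bonds form on each path, and the fork lies in which carbon goes where. The substituted carbon at carbon path is drawn as `COc1cccc([C:6]#[N+:3][O-:9])c1.CO[C:5]#[CH:4]>>COc1cccc(-[c:6]2[n:3][o:9][cH:4][c:5]2OC)c1`: C6-C5 and O9-C4 form, and the product `COc1cccc(-c2nocc2OC)c1` has the carbon bearing the methoxy group right beside the carbon bearing the aryl ring. The substituted carbon at oxygen path is drawn as `COc1cccc([C:6]#[N+:3][O-:9])c1.CO[C:5]#[CH:4]>>COc1cccc(-[c:6]2[n:3][o:9][c:5](OC)[cH:4]2)c1`: C6-C4 and O9-C5 form, and the product `COc1cccc(-[c:6]2[cH:4][c:5](OC)[o:9][n:3]2)c1` has the methoxy group on the carbon bonded to the ring oxygen O9. Both routes start from the same two molecules, and the aryl ring stays on C6 in each.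

A forecaster saw these structures before any calculation. The forecaster reasoned that the methoxy group would feed electrons into the triple bond. It reasoned that the largest orbital coefficient would sit on C4 and that C5 would be a natural partner for the negative O9. The forecaster thought that C6 would be the electrophilic end of the dipole. Best overlap should then pair C6 with C4 and O9 with C5. The forecaster argued that putting C5 against C6 would bring the methoxy group toward the aryl ring. The forecaster expected that the substituted carbon at oxygen path would have the lower barrier. It guessed a definite size for the gap as well.

What follows is electronic energy at ωB97M-V/def2-TZVP on geometries from B3LYP-D3(BJ)/def2-SVP in the gas phase, with each barrier counted from the separated molecules, wherever nothing else is named. The blind forecast that the substituted carbon at oxygen path would have the lower barrier holds: the barrier in electronic energy above the separated molecules at ωB97M-V/def2-TZVP//B3LYP-D3(BJ)/def2-SVP in the gas phase on the substituted carbon at oxygen path, 13.5 kcal/mol, is lower than that on the substituted carbon at carbon path, 16.2 kcal/mol. On the size of the difference, the blind forecast of 4.0 kcal/mol for the gap by which the substituted carbon at oxygen path would lie below the other, both barriers taken in electronic energy above the separated molecules at ωB97M-V/def2-TZVP//B3LYP-D3(BJ)/def2-SVP in the gas phase, came out 1.3 kcal/mol too large, which counts as a hit.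

Now to the transition states, where the reacting atoms form a ring of five atoms on each path. The saddle point of the substituted carbon at carbon path shows 2.24 Å for C6-C5 and 2.31 Å for O9-C4 at the transition state of the substituted carbon at carbon path. The bond orders are of Wiberg's kind, in the IAO basis, at B3LYP-D3(BJ)/def2-SVP. Along that same path, C6-C5 stands at 22% of its change in bond order at the transition state of the substituted carbon at carbon path, and O9-C4 stands at 18% of its change in bond order.

Turning to the substituted carbon at oxygen path, the optimised structure has 2.17 Å for C6-C4 and 2.66 Å for O9-C5 at the transition state of the substituted carbon at oxygen path. C6-C4 stands at 22% of its change in bond order, and O9-C5 stands at 11% of its change in bond order. The transition state is early in both paths.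

Set the two routes side by side and the verdict reads plainly: the substituted carbon at oxygen path is favoured over the substituted carbon at carbon path, of the paths computed. In numbers, the barrier in electronic energy above the separated molecules at ωB97M-V/def2-TZVP//B3LYP-D3(BJ)/def2-SVP in the gas phase of the substituted carbon at carbon path lies 2.7 kcal/mol above that of the substituted carbon at oxygen path.

The products come next, with both rings closed. Here the reaction energy in electronic energy between the separate, relaxed molecules of the two sides at ωB97M-V/def2-TZVP//B3LYP-D3(BJ)/def2-SVP in the gas phase on the substituted carbon at oxygen path, -94.9 kcal/mol, is lower than that on the substituted carbon at carbon path, -87.2 kcal/mol.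

One further check goes to the method that built the geometries: the barrier in electronic energy above the separated molecules at B3LYP-D3(BJ)/def2-SVP in the gas phase on the substituted carbon at oxygen path, 8.2 kcal/mol, is lower than that on the substituted carbon at carbon path, 11.4 kcal/mol.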